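`CN(C)C1(C)C[CH:6]1[OH:3]`

The carbon C6 of this alcohol carries a hydroxyl group, O3 with H3 on it, and a hydrogen, H6, and one of its two ring neighbours bears a dimethylamino group and a methyl group: `CN(C)C1(C)C[CH:6]1[OH:3]>>CN(C)C1(C)C[C:6]1=[O:3].[H][H]`. Sorted by what happens to the bonds, this step stands with steps that start from one molecule, from two public data sets, recomputed at one level, in which likewise a hydrogen-hydrogen bond forms, a carbon-hydrogen bond breaks, a hydrogen-oxygen bond breaks and a carbon-oxygen single bond becomes a double bond. The class takes in which changing bonds share an atom and leaves out all else in a structure; in size the members go up to 9 non-hydrogen atoms. The reactant, `CN(C)C1(C)C[CH:6]1[OH:3]`, is a cyclopropanol: its three-membered carbocycle closes through C6, a methylene carbon and the carbon with the two substituents. The two hydrogens that react stand on adjacent atoms, C6 and O3. As drawn, the reactant and both products carry no formal charge. One molecule gives two in this step. The C6-H6 bond breaks, the O3-H3 bond breaks, and H3-H6 forms as a new bond between the two hydrogens, which leave as dihydrogen, `[H][H]`. At the saddle point the reacting atoms C6, O3, H3 and H6 form a ring of four atoms. C6-O3 rises to a double bond. What is new in the other product, the cyclopropanone `CN(C)C1(C)C[C:6]1=[O:3]`, is this carbonyl group: C6 now bears O3 and its two ring neighbours and no hydrogen, and O3 is bonded to C6 alone. One level throughout, B3LYP-D3(BJ)/def2-SVP, geometries and harmonic frequencies included; 298.15 K, an ideal gas at 1 atm; in this class one molecule passes through the saddle point; each barrier is taken from the minimum at the reactant end of the path. Zero-point energy, thermal enthalpy and entropy all change on the way up; the first two changes, and minus the temperature times the third, make the electronic barrier a free energy of activation. For this step the calculation gives 92.5 kcal/mol in electronic energy and 86.8 kcal/mol in free energy: its correction is -5.7 kcal/mol. The class is counted over 102 steps: their median correction is -5.9 kcal/mol, and four in five of them fall between -6.9 kcal/mol and -5.4 kcal/mol; the step told here lies inside that range. An estimate for a further step of the class: its electronic barrier with 5.9 kcal/mol taken off, give or take 1.0 kcal/mol; at least four counted steps in five bear that out. On this step the rule predicts 86.6 kcal/mol, the calculation finds 86.8 kcal/mol, 0.2 kcal/mol away, inside the margin.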